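`[H]/[O+:9]=[C-:1]/[CH2:3][CH:6]1CC2(C)CC2N1`

Groups at the reacting atoms, as drawn: a hydrogen on O9, a methylene carbon C3 between C1 and C6, and a ring nitrogen beside C6, in `[H]/[O+:9]=[C-:1]/[CH2:3][CH:6]1CC2(C)CC2N1>>CC12CC1N[CH:6]([C:1]([OH:9])=[CH2:3])C2`. In this step, as in every member of its class, a carbon-carbon bond forms, a carbon-carbon bond breaks, a carbon-carbon single bond becomes a double bond and a carbon-oxygen double bond becomes a single bond; the members are steps that start from one molecule, all from a public data set and recomputed here. For the class it counts which bonds change and which of them share an atom, nothing else in the molecule; no member has more than 10 non-hydrogen atoms. The reactant is one neutral molecule with two formal charges side by side, plus on O9 and minus on C1. C1 bears no hydrogen and has two neighbours, O9 and C3. C3 has two hydrogens and is the sole link between that charged end and the ring system. C6 is a ring carbon with one hydrogen, and its ring neighbours are the nitrogen, which carries a hydrogen, and a ring methylene. The ring system is bicyclic: a five-membered ring holding the nitrogen, fused along one carbon-carbon bond to a three-membered ring. One of the two fusion carbons carries a methyl group; the other carries a hydrogen and is bonded to the nitrogen. In the step, C6 trades C3 for C1 as its neighbour: C6-C1 forms, C6-C3 breaks, C1-O9 drops to a single bond and C1-C3 rises to a double bond. At the saddle point, C1, C3 and C6 form a three-membered ring, with O9 outside it. The product is an enol: C6 now bears C1, C1 bears the hydroxyl group of O9, C3 is a terminal methylene, and neither formal charge remains. Both barriers are electronic energies in the gas phase, counted from the minimum at the reactant end of the path, on geometries from B3LYP-D3(BJ)/def2-SVP. The barrier of this step: 32.1 kcal/mol at B3LYP/def2-SVP; 30.4 kcal/mol at B3LYP-D3(BJ)/def2-SVP; the move, -1.7 kcal/mol. Its class, 62 steps computed alike, has a median of +0.1 kcal/mol for that change, with eight of ten from -0.1 kcal/mol to +0.5 kcal/mol: this step lies under the lower end of that span. A small median move, +0.1 kcal/mol: the allowance is what to mind; for a next step of this class computed alike, add the class's median to its barrier at B3LYP/def2-SVP and allow 0.4 kcal/mol either way for the barrier at B3LYP-D3(BJ)/def2-SVP: the sum lay that near in eight of ten or more of the steps counted. On this step itself the barrier at B3LYP/def2-SVP lies 1.7 kcal/mol from the one at B3LYP-D3(BJ)/def2-SVP; the median added brings it to 32.2 kcal/mol, 1.8 kcal/mol away: outside the allowance; for this one step adding the median widens the miss. This step is one of the 62 steps counted.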